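Let us start with what stands on the board: `O=C=C(F)F` and `C#CC(C)(C)F`. In `O=[C:5]=[C:6](F)F`, C5 carries the oxygen and C6 carries two fluorines. In `CC(C)(F)[C:7]#[CH:8]`, C8 is the open end of the triple bond, with its one hydrogen, and C7 is the substituted end, attached to a carbon that bears one fluorine and two methyl groups.

Two carbons of one molecule meet two carbons of the other, and there are two ways to pair them. One pairing is `O=[C:5]=[C:6](F)F.CC(C)(F)[C:7]#[CH:8]>>CC(C)(F)[C:7]1=[CH:8][C:5](=O)[C:6]1(F)F`: C5-C8 forms and C6-C7 forms. The other pairing is `O=[C:5]=[C:6](F)F.CC(C)(F)[C:7]#[CH:8]>>CC(C)(F)[C:7]1=[CH:8][C:6](F)(F)[C:5]1=O`: C5-C7 forms and C6-C8 forms. We name each path by the carbon that meets C5: the unsubstituted carbon path has C8 there, and the substituted carbon path has C7 there.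

Each path makes two new bonds and closes a four-membered ring. The drawn products are `CC(C)(F)[C:7]1=[CH:8][C:5](=O)[C:6]1(F)F` and `CC(C)(F)[C:7]1=[CH:8][C:6](F)(F)[C:5]1=O`. In the one, the ring carbonyl stands next to the hydrogen-bearing ring carbon; in the other, it stands next to the ring carbon with the fluorinated side chain. On both paths, C5-C6 drops to a single bond, and C7-C8, drawn as a triple bond in the starting molecule, stands as a double bond in the ring.

Let us fix our terms for what comes next: bond orders are Wiberg bond orders in the IAO basis and charges are IAO charges, at B3LYP-D3(BJ)/def2-SVP. Now we can write our questions on the board. How high is the barrier on each path? How far has each transition state come, and which of its two new bonds has come further? Where does the charge stand on C7 and C8? And how do the two rings compare in energy with the separated molecules?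

We take the energies now. Unless the sentence names something else, read every energy as electronic energy at ωB97M-V/def2-TZVP on geometries from B3LYP-D3(BJ)/def2-SVP in the gas phase and every barrier as measured from the separated molecules. In the calculation, the barrier in electronic energy above the separated molecules at ωB97M-V/def2-TZVP//B3LYP-D3(BJ)/def2-SVP in the gas phase on the unsubstituted carbon to carbonyl carbon path, 7.3 kcal/mol, and that on the substituted carbon to carbonyl carbon path, 7.6 kcal/mol, are about the same. Set side by side, the barrier in electronic energy above the separated molecules at ωB97M-V/def2-TZVP//B3LYP-D3(BJ)/def2-SVP in the gas phase of the substituted carbon to carbonyl carbon path and that of the unsubstituted carbon to carbonyl carbon path lie 0.3 kcal/mol apart, which counts as about the same. For the verdict, the unsubstituted carbon to carbonyl carbon path and the substituted carbon to carbonyl carbon path lie too close to name a winner.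

Let us go to the transition states themselves. How far along the path do they stand? The transition state is early in both paths. Now we look inside each one at its two new bonds. At the transition state of the unsubstituted carbon to carbonyl carbon path, C5-C8 is further along than C6-C7. Turning to the other pairing, at the transition state of the substituted carbon to carbonyl carbon path, C5-C7 is further along than C6-C8. Several measures can be laid next to each other here: the two paths are about the same in the mean share of their change in bond order that the two forming bonds have made, the charge on C6, the charge on C5 and the synchronicity, all at the transition state.

That leaves the two carbons of the former triple bond. The unsubstituted carbon path shows -0.17 e on C8 at the transition state of the unsubstituted carbon to carbonyl carbon path and 0.06 e on C7. The substituted carbon path shows -0.12 e on C8 at the transition state of the substituted carbon to carbonyl carbon path and 0.01 e on C7.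

What about the other end of each path, the two rings? The reaction energy in electronic energy between the separate, relaxed molecules of the two sides at ωB97M-V/def2-TZVP//B3LYP-D3(BJ)/def2-SVP in the gas phase on the unsubstituted carbon to carbonyl carbon path, -76.1 kcal/mol, and that on the substituted carbon to carbonyl carbon path, -76.0 kcal/mol, are about the same. One more comparison completes the board: the barrier in electronic energy above the separated molecules at B3LYP-D3(BJ)/def2-SVP in the gas phase on the unsubstituted carbon to carbonyl carbon path, 2.5 kcal/mol, and that on the substituted carbon to carbonyl carbon path, 2.8 kcal/mol, are about the same.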